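I start from the drawing: `CO[C:6](=[CH2:8])/[CH:9]=[CH:2]/OC.N#C[C:4]#[CH:5]>>CO[C:6]1=[CH:9][C@H:2](OC)[CH:5]=[C:4](C#N)[CH2:8]1`. The forecaster thought of a ring at once: the four-carbon chain would close onto the triple bond. As drawn, from left to right, this step is a Diels-Alder reaction with an alkyne as the dienophile. Partner A is `[CH2:8]=[C:6](/[CH:9]=[CH:2]/OC)OC`, which bears C2, C6, C8 and C9, and partner B is `[CH:5]#[C:4]C#N`, which bears C4 and C5.

I read the structures before anything else. C2 and C6 each bear a methoxy group. C4 bears the cyano group, and C5 bears a hydrogen. Two bonds form, C8-C4 and C2-C5, and the product has a six-membered ring. As drawn, C6-C9 rises to a double bond, while C8-C6 and C9-C2 drop to single bonds. C4-C5 is triple on the left and double on the right.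

Now the forecaster's path. The forecaster reasoned that the methoxy groups would make partner A rich in electrons and that the cyano group would make partner B poor in electrons. It reasoned that C2-C5 should form ahead of C8-C4. It supposed that a positive charge spread over C9, C6 and C8 would find help from the oxygen on C6, which is probably mistaken, since that oxygen sits on the middle carbon of the allyl cation and the charge lies on the ends, C9 and C8. A negative charge on C4 would sit next to the cyano group. In the forecaster's view the opposite order would leave a negative charge on C5 with nothing to help it. The forecaster expected C2-C5 to be markedly short at the transition state and C8-C4 to be still an open gap. It thought that this pairing of the ends should cost something, and that the activation of both partners should keep the barrier down. The forecaster judged that a strongly exothermic step with its second bond hardly begun should have an early transition state.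

I turn to the calculation and commit to one order: distances, then bond orders, then energies. Unless something else is named, an energy here is an electronic energy with zero-point energy at ωB97M-V/def2-TZVP on geometries from B3LYP-D3(BJ)/def2-SVP in the gas phase and a barrier is counted from the separated molecules.

The saddle point shows C8-C4 at 2.27 Å at the transition state. The forecast of 2.75 Å for C8-C4 turned out 0.48 Å too long. The other new bond shows C2-C5 at 2.21 Å. The forecast of 2.05 Å for C2-C5 turned out 0.16 Å too short. C2-C5 at the transition state, 2.21 Å, is shorter than C8-C4, 2.27 Å. For scale, I set beside them C8-C4 at 1.51 Å at the product end of the path and C2-C5 at 1.50 Å.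

Distances alone leave me short of a measure of progress, so I move to bond orders. Bond orders are Wiberg bond orders in the IAO basis and charges are IAO charges, at B3LYP-D3(BJ)/def2-SVP. The saddle point carries a bond order of 0.29 for C8-C4 at the transition state and a bond order of 0.31 for C2-C5. On average the two forming bonds stand at 30% of their change in bond order. The blind forecast that the transition state would be early holds: the transition state is early. Along the path C2-C5 and C8-C4 change together. Along the path the bonds change in one stage.

The frontier orbitals are my next stop. The gap from the HOMO of partner A to the LUMO of partner B at B3LYP-D3(BJ)/def2-SVP, 3.9 eV, is smaller than the gap from the HOMO of partner B to the LUMO of partner A at B3LYP-D3(BJ)/def2-SVP, 8.4 eV. Then I count the charge between the two molecules. Partner A has given up 0.20 e of charge at the transition state, and partner B has taken up 0.20 e of charge at the transition state.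

Energies remain. The overall step comes to a reaction energy of -57.9 kcal/mol in electronic energy with zero-point energy between the separate, relaxed molecules of the two sides at ωB97M-V/def2-TZVP//B3LYP-D3(BJ)/def2-SVP in the gas phase. Now the climb. The barrier in electronic energy with zero-point energy above the separated molecules in the gas phase, always with the saddle point and the minima on both sides as optimised at B3LYP-D3(BJ)/def2-SVP, comes to 15.9 kcal/mol at B3LYP-D3(BJ)/def2-SVP, 14.3 kcal/mol at B3LYP-D3(BJ)/6-31G(d), 20.2 kcal/mol at M06-2X/6-311+G(d,p), 20.2 kcal/mol at ωB97X-D/def2-SVP and 21.6 kcal/mol at ωB97M-V/def2-TZVP. The blind forecast of 14.0 kcal/mol for the barrier in electronic energy with zero-point energy above the separated molecules at ωB97M-V/def2-TZVP//B3LYP-D3(BJ)/def2-SVP in the gas phase turned out 7.6 kcal/mol too low.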